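`O=[C:8]=[CH:1]F.C[CH:3]=[O:9]>>C[C@H:3]1[C@@H:1](F)[C:8](=O)[O:9]1`

`O=[C:8]=[CH:1]F.CC(C)(C)[CH:3]=[O:9]>>CC(C)(C)[C@@H:3]1[C@H:1](F)[C:8](=O)[O:9]1`

The two reactions drawn here belong to one class: read from left to right, each is a [2+2] cycloaddition of a ketene with a carbonyl compound to a beta-lactone.

One group separates the two drawings: the methyl member has a methyl group on C3, and the tert-butyl member has a tert-butyl group on that atom. C3 is the aldehyde carbon, and the group sits directly on it. C3 gains a bond in the reaction, which puts the change right on a reacting atom. The aldehyde is acetaldehyde in the methyl member and pivalaldehyde in the tert-butyl member; in both, C3 carries one hydrogen and O9 is the carbonyl oxygen. The other partner is fluoroketene in both reactions. Its C1 carries the fluorine and one hydrogen and is double-bonded to C8, and C8 is double-bonded to its own oxygen. Two bonds form: C1-C3 joins the fluorine-bearing carbon to the aldehyde carbon, and C8-O9 joins the central ketene carbon to the aldehyde oxygen. The drawing has no bond that breaks: C1-C8 drops to a single bond, and C3-O9 drops to a single bond. Each product holds one four-membered ring, a lactone. That ring runs from C1 through C8 and O9 to C3 and back to C1, with the fluorine on C1, a carbonyl oxygen on C8, and the methyl or tert-butyl group on C3.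

The kind of energy and the medium stay the same throughout: electronic energy, in the gas phase; gaps of 1.0 kcal/mol or less are left uncalled; both levels are asked on one set of geometries, optimised at B3LYP-D3(BJ)/def2-SVP; either member's barrier starts from the separated molecules. The methyl member's barrier stands at 13.4 kcal/mol and the tert-butyl member's at 16.1 kcal/mol at B3LYP/def2-SVP; the gap is 2.7 kcal/mol, and the lower barrier is the methyl member's. At B3LYP-D3(BJ)/def2-SVP one finds a barrier of 9.1 kcal/mol for the methyl member and of 10.1 kcal/mol for the tert-butyl member; the gap, 1.0 kcal/mol, is too close to call. With the change of level the methyl member's barrier moves by -4.3 kcal/mol and the tert-butyl member's by -6.0 kcal/mol: the gap (the tert-butyl member's barrier less the methyl member's) goes from +2.7 kcal/mol to +1.0 kcal/mol and so moves by 1.7 kcal/mol. Over 461 counted pairs, made of 357 reactions of this class, a barrier's move has a median size of 5.6 kcal/mol, a gap's move one of 0.7 kcal/mol, and eight of ten gaps move by no more than 1.4 kcal/mol; the order that is called at B3LYP/def2-SVP, in 356 pairs, stands at B3LYP-D3(BJ)/def2-SVP in 318, is turned round in 1 and is too close to call in 37; the count holds this pair too. If a further pair of this class is in question, what the gap is at B3LYP/def2-SVP serves as the estimate at B3LYP-D3(BJ)/def2-SVP, and 1.4 kcal/mol is what eight of ten keep within; a barrier by itself moves by 5.6 kcal/mol in the median, at least twice as far as a gap (0.7 kcal/mol); none of these numbers says how accurate either level is. Worked on this pair: a move of 1.7 kcal/mol, beyond the 1.4 kcal/mol that eight of ten keep; the order of the two is called at B3LYP/def2-SVP and too close to call at B3LYP-D3(BJ)/def2-SVP.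

How often such an estimate holds was counted on some computed cases of the class; for further cases it may hold less often.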